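The forecaster thought of a group on the move when it saw these two structures.

`CC(C)O[C:3]1=[CH:7][CH:8]=[CH:6][C@@:5]1(C)[CH:9]=O>>CC(C)O[C:3]1=[C:5](C)[C@H:6]([CH:9]=O)[CH:8]=[CH:7]1`

The step drawn here, read from left to right, is a [1,5]-sigmatropic shift of an acyl group around a cyclopentadiene ring.

What can be read off the drawing? In the reactant the ring carbon C5 carries the methyl group and the formyl carbon C9, and its ring neighbour C3 carries the isopropoxy oxygen. In the product C9 stands on C6, and the methyl group stays on C5. The bond C9-C5 breaks and C9-C6 forms in the same step. As drawn, C5-C3 and C8-C7 rise to double bonds, while C6-C8 and C7-C3 drop to single bonds.

How high should the climb be? The forecaster reasoned that the low-lying carbonyl antibonding orbital on C9 would accept density from the pentadienyl part of the ring. It expected a partly dipolar transition state, with positive charge on the ring and negative charge on C9. The forecaster argued that the isopropoxy group on C3 would donate into that positive ring fragment and lower the barrier further. The forecaster inferred a figure for the barrier from these arguments.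

Where should C9 sit at the transition state? The forecaster pictured C9 roughly between C5 and C6 with both partial bonds long. It expected the breaking bond C9-C5 to be slightly shorter than the forming bond C9-C6 because the donor would stabilise the delocalised structure. It judged the transition state central overall.

Now the energies, and first their convention. The setting, unless another is named: electronic energy, ωB97M-V/def2-TZVP//B3LYP-D3(BJ)/def2-SVP, the gas phase, with a barrier measured from the minimum at the reactant end of the path.

How do the two ends of the path compare? The calculation has a reaction energy that comes to 1.6 kcal/mol in electronic energy between the minima at the two ends of the path at ωB97M-V/def2-TZVP//B3LYP-D3(BJ)/def2-SVP in the gas phase.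

How high is the climb that lies between them? The way up to the saddle point is a 25.6 kcal/mol barrier in electronic energy above the minimum at the reactant end of the path at ωB97M-V/def2-TZVP//B3LYP-D3(BJ)/def2-SVP in the gas phase. The blind forecast of 14.0 kcal/mol for the barrier in electronic energy above the minimum at the reactant end of the path at ωB97M-V/def2-TZVP//B3LYP-D3(BJ)/def2-SVP in the gas phase came out 11.6 kcal/mol too low.

Where does the migrating carbon stand at the top? The breaking bond starts from a C9-C5 distance of 1.53 Å at the reactant end of the path and reaches a C9-C5 distance of 1.83 Å at the transition state. The forecast of 2.12 Å for C9-C5 came out 0.29 Å too long.

The forming bond comes next. It ends at a C9-C6 distance of 1.52 Å at the product end of the path, and the optimised structure of the transition state has a C9-C6 distance of 1.80 Å at the transition state. The forecast of 2.26 Å for C9-C6 came out 0.46 Å too long.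

How far has the electronic reorganisation come at that point? The bond orders are of Wiberg's kind, in the IAO basis and the charges are IAO charges, at B3LYP-D3(BJ)/def2-SVP. The two bonds at C9 stand at a bond order of 0.52 for C9-C6 at the transition state, beside a bond order of 0.48 for C9-C5. The ring bonds that the drawing makes double have a bond order of 1.23 for C5-C3 and a bond order of 1.47 for C8-C7. The ring bonds that the drawing makes single have a bond order of 1.29 for C6-C8 and a bond order of 1.34 for C7-C3.

What does the course of the path look like? Along the path the bonds change in one stage, and along the path C9-C6 and C9-C5 change together.

Where on that path does the saddle point lie? C9-C6 has made 52% of its change in bond order at the transition state, and C9-C5 has made 49% of its change in bond order. The two bonds at C9 give a synchronicity of 0.97 at the transition state. The two forming and breaking bonds have made 51% of their change in bond order on average at the transition state. The blind forecast that the transition state would be central holds: this is a central transition state.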